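A: In `CCO/[C:4](=[C:7](\C)[CH-:1][N+:2]#[C:6]C)[CH3:10]>>CCO[C:4](/[C:7](C)=[CH:1]\[N:2]=[CH:6]\C)=[CH2:10]` one bond has to form, H10-C6, and one has to break, H10-C10.

B: Where does H10 sit at each end of the drawing?

A: On the left it belongs to C10, the methyl carbon on C4, and C4 also carries the ethoxy group. On the right it belongs to C6, the nitrile carbon.

B: Then what class of step is this?

A: The step drawn here, read from left to right, is a [1,6] shift of hydrogen from a methyl group, cis to the dipole on the far carbon of the vinyl group, to the nitrile carbon of a C-vinyl nitrile ylide, giving a 2-azatriene.

B: What else changes in the drawing?

A: C10-C4 rises to a double bond, C4-C7 drops to a single bond, C7-C1 rises to a double bond, and N2-C6 drops from a triple to a double bond. The formal charges on C1 and N2 are gone from the product as drawn.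

B: How high is the saddle point above the ylide, and does that figure change with the kind of energy we quote?

A: Take the plainest kind as the base. Energies are given in electronic energy at ωB97M-V/def2-TZVP//B3LYP-D3(BJ)/def2-SVP in the gas phase and a barrier is counted from the minimum at the reactant end of the path, unless something else is named. The step faces a barrier of 12.0 kcal/mol in electronic energy above the minimum at the reactant end of the path at ωB97M-V/def2-TZVP//B3LYP-D3(BJ)/def2-SVP in the gas phase.

B: And with zero-point energy included?

A: The step then has a barrier of 9.9 kcal/mol in electronic energy with zero-point energy above the minimum at the reactant end of the path at ωB97M-V/def2-TZVP//B3LYP-D3(BJ)/def2-SVP in the gas phase. Seen as a shift, at B3LYP-D3(BJ)/def2-SVP in the gas phase, electronic energy with zero-point energy in place of electronic energy lowers the barrier, counted from the minimum at the reactant end of the path, by 2.1 kcal/mol.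

B: Enthalpy next?

A: Enthalpy places it at a barrier of 9.0 kcal/mol in enthalpy above the minimum at the reactant end of the path at ωB97M-V/def2-TZVP//B3LYP-D3(BJ)/def2-SVP in the gas phase. As for the shift, at B3LYP-D3(BJ)/def2-SVP in the gas phase, enthalpy in place of electronic energy lowers the barrier, counted from the minimum at the reactant end of the path, by 3.0 kcal/mol.

B: What about free energy?

A: Free energy brings a barrier of 11.6 kcal/mol in free energy (harmonic, 1 atm) above the minimum at the reactant end of the path at ωB97M-V/def2-TZVP//B3LYP-D3(BJ)/def2-SVP in the gas phase. Here too there is a shift to state: at B3LYP-D3(BJ)/def2-SVP in the gas phase, free energy (harmonic, 1 atm) in place of electronic energy moves the barrier, counted from the minimum at the reactant end of the path, by 0.4 kcal/mol: the two values count as about the same.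

B: And if the low modes are handled differently?

A: That treatment brings a barrier of 11.1 kcal/mol in free energy (low modes after Grimme, 1 atm) above the minimum at the reactant end of the path at ωB97M-V/def2-TZVP//B3LYP-D3(BJ)/def2-SVP in the gas phase. Its shift reads the same way: at B3LYP-D3(BJ)/def2-SVP in the gas phase, free energy (low modes after Grimme, 1 atm) in place of electronic energy moves the barrier, counted from the minimum at the reactant end of the path, by 0.9 kcal/mol: the two values count as about the same.

B: What does the standard state add?

A: The standard state of a free energy for a dissolved substance is the reference concentration at which each species is counted, in place of a reference pressure. On that footing the step has a barrier of 11.6 kcal/mol in free energy (harmonic, 1 M) above the minimum at the reactant end of the path at ωB97M-V/def2-TZVP//B3LYP-D3(BJ)/def2-SVP in the gas phase. The low-mode treatment gives a barrier of 11.1 kcal/mol in free energy (low modes after Grimme, 1 M) above the minimum at the reactant end of the path at ωB97M-V/def2-TZVP//B3LYP-D3(BJ)/def2-SVP in the gas phase.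

B: Where does the step lead?

A: The step has a reaction energy of -21.3 kcal/mol in electronic energy between the minima at the two ends of the path at B3LYP-D3(BJ)/def2-SVP in the gas phase. It also has a reaction energy of -27.2 kcal/mol in electronic energy between the minima at the two ends of the path at ωB97M-V/def2-TZVP//B3LYP-D3(BJ)/def2-SVP in the gas phase.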